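`COC(=O)C[C:8]1=[C:6](C(=O)OC)[C@H:1]2O[C@@H:7]1[CH:5]=[CH:2]2`

Reading the groups off the drawing: C6 carries a methyl ester directly, C8 carries a methylene group with a second methyl ester on it, and C1 and C7 each carry one hydrogen and share the bridging oxygen: `COC(=O)C[C:8]1=[C:6](C(=O)OC)[C@H:1]2O[C@@H:7]1[CH:5]=[CH:2]2>>COC(=O)C[C:8]#[C:6]C(=O)OC.o1[cH:1][cH:2][cH:5][cH:7]1`. The step drawn here, read from left to right, is a retro-Diels-Alder loss of an alkyne from a 7-oxanorbornadiene to a furan.

In the reactant, C1 and C7 are the bridgeheads, and three bridges run between them. One is the oxygen alone. One is C2 and C5, joined by a double bond, with one hydrogen on each carbon. The third is C6 and C8, also joined by a double bond, and neither of these carbons bears a hydrogen. C1 is bonded to C2 and C6, while C7 is bonded to C5 and C8. The two ends of the substituted alkene differ: the ester is attached straight to C6, whereas the methylene group stands between C8 and its ester.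

Two bonds break, C1-C6 and C7-C8, both single bonds from a bridgehead to the substituted alkene. No bond on the list forms. The other changes are changes of order. C8-C6 rises to a triple bond, C1-C2 and C5-C7 each rise to a double bond, and C2-C5 drops to a single bond.

Two molecules leave the step. One is the alkyne `COC(=O)C#CCC(=O)OC`, whose triple bond carries the ester on one end and the methylene group with its ester on the other. The other is `c1ccoc1`, a newly aromatic five-membered ring of four carbons and one oxygen, with a hydrogen on every carbon.

Electronic energies in the gas phase, barriers from the reactant at its lowest located minimum; both levels on geometries from B3LYP-D3(BJ)/def2-SVP. The barrier of this step: 38.6 kcal/mol at B3LYP/def2-SVP; 39.1 kcal/mol at B3LYP-D3(BJ)/def2-SVP; the move, +0.5 kcal/mol. Eight of ten of the 153 steps of its class computed alike show a move between -0.5 kcal/mol and +0.7 kcal/mol, with a median of -0.1 kcal/mol: this step lies inside that span. Between B3LYP/def2-SVP and B3LYP-D3(BJ)/def2-SVP the class's median move is small, -0.1 kcal/mol: on a next step of this class computed alike it is the allowance that counts: 0.8 kcal/mol around the barrier at B3LYP/def2-SVP with the median added, as in eight of ten or more of these steps. Tried on this step: 38.5 kcal/mol expected, 39.1 kcal/mol found at B3LYP-D3(BJ)/def2-SVP: off by 0.6 kcal/mol, inside the allowance.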